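Both dienes carry their group on the same atom. In `[CH2:3]=[CH:8]/[CH:5]=[CH:9]/C` a methyl group sits on C9, and in `[CH2:3]=[CH:8]/[CH:5]=[CH:9]/Br` a bromine atom sits there. C9 is one end of the diene, and the other end, C3, is an unsubstituted methylene. The partner in both members is `O=C1[CH:4]=[CH:6]C(=O)O1`, a five-membered ring in which C4 and C6 are the two alkene carbons, each next to a carbonyl group.

Which bonds must change? C3-C4 and C9-C6 form, C8-C5 rises to a double bond, and C3-C8, C5-C9 and C4-C6 each drop to a single bond. The reacting atoms make a ring of six atoms at the transition state, which is exo in both members. The one change stands on an atom that gains a bond.

What should that group do? The forecaster reasoned that the decision would lie in the electrons of the diene. It thought that a methyl group would donate electron density toward the diene ends and strengthen the charge transfer to the electron-poor partner. Bromine was expected to withdraw more by induction than it would give back through a lone pair. The forecaster argued that C9 would be a worse partner for C6 with bromine on it. The forecaster expected the methyl member to have the lower barrier, and it guessed a size for the gap.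

What of the barriers? Unless something else is named, an energy here is an electronic energy at ωB97M-V/def2-TZVP on geometries from B3LYP-D3(BJ)/def2-SVP in the gas phase, and a barrier is counted from the separated molecules. The blind forecast that the methyl member would have the lower barrier holds: the barrier in electronic energy above the separated molecules at ωB97M-V/def2-TZVP//B3LYP-D3(BJ)/def2-SVP in the gas phase for the methyl member, 13.1 kcal/mol, is lower than that for the bromo member, 16.4 kcal/mol. On the size of the gap, the blind forecast of 2.0 kcal/mol for the gap by which the methyl member would lie below the other, both barriers taken in electronic energy above the separated molecules at ωB97M-V/def2-TZVP//B3LYP-D3(BJ)/def2-SVP in the gas phase, came out 1.3 kcal/mol too small, which counts as a hit.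

How far apart do the two members stand? With bromine in place of the methyl group on C9, the barrier in electronic energy above the separated molecules at ωB97M-V/def2-TZVP//B3LYP-D3(BJ)/def2-SVP in the gas phase of the bromo member lies 3.3 kcal/mol above that of the methyl member.

Which distance comes to mind first? The changed atom is C9, and its new bond is C9-C6. Beside it stands C3-C4, at the methylene end. C9-C6 at the transition state of the methyl member, 2.35 Å, is longer than C3-C4, 2.18 Å. With bromine on C9, C3-C4 at the transition state of the bromo member, 2.17 Å, is shorter than C9-C6, 2.34 Å.

How far have the bonds come by then? The bond orders are of Wiberg's kind, in the IAO basis, at B3LYP-D3(BJ)/def2-SVP. The two members are about the same in the C3-C4 distance, the C9-C6 distance, the mean share of their change in bond order that the two forming bonds have made and the synchronicity, all at the transition state. As for the place on the path, the transition state is early in both members.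

Where does the step end? The methyl member closes to `C[C@H:9]1[CH:5]=[CH:8][CH2:3][C@@H:4]2C(=O)OC(=O)[C@@H:6]21` and the bromo member to `O=C1OC(=O)[C@@H:4]2[CH2:3][CH:8]=[CH:5][C@@H:9](Br)[C@H:6]12`, each with a new six-membered ring and a double bond at C8-C5. In the calculation, the reaction energy in electronic energy between the separate, relaxed molecules of the two sides at ωB97M-V/def2-TZVP//B3LYP-D3(BJ)/def2-SVP in the gas phase for the bromo member, -48.2 kcal/mol, is lower than that for the methyl member, -45.3 kcal/mol.

And the barriers from the method that supplied the geometries? The barrier in electronic energy above the separated molecules at B3LYP-D3(BJ)/def2-SVP in the gas phase for the methyl member, 5.8 kcal/mol, is lower than that for the bromo member, 9.3 kcal/mol.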